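Notes to self on a methyl shift, starting from what the drawing shows. The reactant is `C=[C:4](/[N:2]=[NH+:9]\[C-:5](C)C)[CH3:3]`. C4 is the inner carbon of an isopropenyl unit: it carries a terminal methylene group by a double bond, the methyl carbon C3, and the nitrogen N2. N2 is drawn with a double bond to N9, and N9 bears one hydrogen and the formal positive charge. Next in the chain is C5, with the formal negative charge and two methyl groups of its own. So the chain from the migrating methyl to its destination reads C3, C4, N2, N9, C5.

The product is `C=[C:4]=[N:2][NH:9][C:5](C)(C)[CH3:3]`. Here C3 sits on C5, which now has three methyl groups and counts as a tert-butyl carbon attached to N9. N9 still has its hydrogen, and both formal charges are gone. C4 is left with two cumulated double bonds, one to the methylene end and one to N2, while N2-N9 has dropped to a single bond.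

Bookkeeping of the bonds as drawn. C5-C3 forms. C3-C4 breaks. The methyl group leaves one end of the chain and lands on the other end, in the same step. The whole equation for later reference: `C=[C:4](/[N:2]=[NH+:9]\[C-:5](C)C)[CH3:3]>>C=[C:4]=[N:2][NH:9][C:5](C)(C)[CH3:3]`.

Questions I want answered while walking along the path. Where do C3 and its two partners stand near the start of the bond changes, and what is the energy there? Where does the transition state lie? How high is the barrier? Where do the atoms stand near the end of the bond changes?

Conventions before any number. For the bonds, bond orders are Wiberg bond orders in the IAO basis. For the energies, barriers are counted from the minimum at the reactant end of the path; unless something else is named they are given in electronic energy, in the gas phase, at B3LYP-D3(BJ)/def2-SVP.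

Start at the reactant side and look at the methyl carbon C3, at its distance to C4 and at its distance to C5. In the calculation, 5% into the stretch of the path in which the bonds change, the electronic energy at B3LYP-D3(BJ)/def2-SVP in the gas phase stands at 22.5 kcal/mol above the minimum at the reactant end of the path; C5-C3 is 2.41 Å long (bond order 0.07), C3-C4 is 1.67 Å long (0.93).

Next thing to look for is the top of the profile and its position. On the computed path, the transition state lies at 50% of the stretch of the path in which the bonds change. As to its character, judged by how far the bond changes have come, the transition state is central. As to the profile overall, the path runs in one stage.

For each of the two bonds it is worth noting where its own midpoint of change lies. For the new bond, C5-C3 reaches half of its change at 52% of the stretch of the path in which the bonds change. For the old bond, C3-C4 reaches half of its change at 46% of that stretch.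

Now the height. The methyl shift has a 50.0 kcal/mol barrier in electronic energy above the minimum at the reactant end of the path at B3LYP-D3(BJ)/def2-SVP in the gas phase. A single-point energy on the same geometries yields a 48.8 kcal/mol barrier in electronic energy above the minimum at the reactant end of the path at ωB97M-V/def2-TZVP//B3LYP-D3(BJ)/def2-SVP in the gas phase.

Last stop is the product side, again with the eye on C3 and its two partners. Here 96% into the stretch of the path in which the bonds change, the electronic energy at B3LYP-D3(BJ)/def2-SVP in the gas phase stands at 21.1 kcal/mol above the minimum at the reactant end of the path; C5-C3 is 1.77 Å long (bond order 0.91), C3-C4 is 2.44 Å long (0.05).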